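Which groups sit on the reacting atoms? That much can be read off the drawing: `COC[N:3]=[N+:8]=[N-:9].FC(F)(F)C[C:6]#[CH:5]>>COC[n:3]1[n:8][n:9][cH:5][c:6]1CC(F)(F)F`. As drawn, from left to right, this step is a 1,3-dipolar cycloaddition of an azide to an alkyne. The azide nitrogen N3 carries a methoxymethyl group. The alkyne carbon C6 carries a trifluoroethyl group, and its partner C5 carries hydrogen alone. N8 stands in the middle of the azide and N9 at its open end. The new bonds must be N3-C6 and N9-C5. The product holds a ring of five atoms. Its two substituted atoms, N3 and C6, stand side by side.

What could be foreseen from these structures alone? The forecaster reasoned that neither partner was strongly activated. It thought the trifluoroethyl group would help only mildly through its methylene spacer. It thought the oxygen of the methoxymethyl group would be a mild help as well. The forecaster expected the cost to lie in bending the azide and the alkyne substituents out of line before the new sigma bonds were well formed. The forecaster judged that the neighbouring substituents would raise the barrier slightly. The forecaster expected the reaction to release energy, since two pi bonds would be traded for two sigma bonds.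

A height means nothing until its terms are fixed. The setting, unless another is named: electronic energy, ωB97M-V/def2-TZVP//B3LYP-D3(BJ)/def2-SVP, the gas phase, with a barrier measured from the separated molecules. On that count the calculation reaches a barrier that comes to 18.9 kcal/mol above the separated molecules, in electronic energy at ωB97M-V/def2-TZVP//B3LYP-D3(BJ)/def2-SVP in the gas phase. The blind forecast of 22.0 kcal/mol for the barrier in electronic energy above the separated molecules at ωB97M-V/def2-TZVP//B3LYP-D3(BJ)/def2-SVP in the gas phase proved 3.1 kcal/mol too high.

What happens if the count starts elsewhere? The two partners also meet in a complex at the reactant end of the path. Starting from that minimum, the climb is a barrier that comes to 23.5 kcal/mol above the complex of the two partners, in electronic energy at ωB97M-V/def2-TZVP//B3LYP-D3(BJ)/def2-SVP in the gas phase. And how far apart do the two zeros lie on the method that made the geometries? Counted from the complex of the two partners the barrier in electronic energy at B3LYP-D3(BJ)/def2-SVP in the gas phase is 7.5 kcal/mol higher than counted from the separated molecules. One caution: in a basis of this size each partner borrows the other's basis functions once the two are close, which lowers the complex and the transition state by a few kcal/mol against the separated molecules (basis-set superposition).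

The sceptic's next question concerns the method itself. What changes when the structures stay fixed and only the energy evaluation is replaced? One set of structures, the saddle point and the minima on both sides as optimised at B3LYP-D3(BJ)/def2-SVP, gives a barrier in electronic energy above the separated molecules in the gas phase of 12.6 kcal/mol at B3LYP-D3(BJ)/def2-SVP, 18.5 kcal/mol at B3LYP/6-31G(d), 16.5 kcal/mol at PBE0-D3(BJ)/def2-TZVP, 21.0 kcal/mol at ωB97X-D/def2-TZVP and 18.9 kcal/mol at ωB97M-V/def2-TZVP. Each of these can be set against the geometry's own level. From B3LYP-D3(BJ)/def2-SVP to B3LYP/6-31G(d)//B3LYP-D3(BJ)/def2-SVP the barrier, counted from the separated molecules, rises by 5.9 kcal/mol; both barriers are in electronic energy in the gas phase. From B3LYP-D3(BJ)/def2-SVP to PBE0-D3(BJ)/def2-TZVP//B3LYP-D3(BJ)/def2-SVP the barrier, counted from the separated molecules, rises by 3.9 kcal/mol; both barriers are in electronic energy in the gas phase. From B3LYP-D3(BJ)/def2-SVP to ωB97X-D/def2-TZVP//B3LYP-D3(BJ)/def2-SVP the barrier, counted from the separated molecules, rises by 8.4 kcal/mol; both barriers are in electronic energy in the gas phase.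

One question remains: where does the step lead? The path ends with a -70.6 kcal/mol reaction energy between the minima at the two ends of the path, in electronic energy at ωB97M-V/def2-TZVP//B3LYP-D3(BJ)/def2-SVP in the gas phase. The geometry's own level has a -69.2 kcal/mol reaction energy between the minima at the two ends of the path, in electronic energy at B3LYP-D3(BJ)/def2-SVP in the gas phase. The two sides show a -76.1 kcal/mol reaction energy between the separate, relaxed molecules of the two sides, in electronic energy at ωB97M-V/def2-TZVP//B3LYP-D3(BJ)/def2-SVP in the gas phase. The blind forecast of -62.0 kcal/mol for the reaction energy in electronic energy between the separate, relaxed molecules of the two sides at ωB97M-V/def2-TZVP//B3LYP-D3(BJ)/def2-SVP in the gas phase proved 14.1 kcal/mol too high.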